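Let us put on the board what the forecaster could see, and what it could not see. It had the two drawn structures, `C=[C:7](C)[NH:2]/[C:9](N)=[N:3]/C` and `[H]/[N:2]=[C:9](\N)[N:3](C)[C:7](=C)C`, the list of bonds that change, and the question. It had no geometry, no energy and no bond order.

We read the drawing ourselves. C7 is the inner carbon of the isopropenyl group, and in the reactant it is bonded to N2, which also carries a hydrogen. N2 is joined to C9, and C9 bears an amino group and a double bond to N3, the nitrogen with the methyl group. In the product the isopropenyl group stands on N3. The N3-C7 bond forms and the C7-N2 bond breaks. The hydrogen stays on N2. In the drawing C9-N2 rises to a double bond, and N3-C9 drops to a single bond. The reacting atoms N2, C9, N3 and C7 make a ring of four atoms at the transition state.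

Now the forecaster's line of thought. The forecaster reasoned that a carbon bridging two nitrogens across so small a ring would be electronically unfavourable. It reasoned that the migrating carbon could not easily use its pi system to keep both partners. The forecaster thought that the pi system of the backbone would have to be disrupted on the way. In the forecaster's view the isopropenyl carbon would carry neither positive nor negative charge well. It reasoned that the amino group on C9 would help N3 to attack C7, but that this help would not be enough to make the crossing easy. A high barrier was therefore expected. The forecaster judged the two isomers to have essentially the same inventory of bonds, so it expected the saddle point to sit midway. The two carbon-nitrogen bonds to C7 should then be alike in length, and each was expected to be stretched beyond a normal single bond.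

We turn to the optimised geometry, and we start with the bond that is made. At the saddle point we find an N3-C7 distance of 1.71 Å at the transition state, which goes on to an N3-C7 distance of 1.41 Å at the product end of the path. The blind forecast of 2.02 Å for N3-C7 at the transition state is 0.31 Å longer than the calculated value. The bond that is given up starts with a C7-N2 distance of 1.40 Å at the reactant end of the path, and the saddle point has a C7-N2 distance of 1.73 Å at the transition state. On this second distance, the forecast of 2.02 Å for C7-N2 is 0.29 Å longer than the calculated value.

How far along are these bonds in electronic terms? A word on definitions: the bond orders are of Wiberg's kind, in the IAO basis and the charges are IAO charges, at B3LYP-D3(BJ)/def2-SVP. The ring shows an N3-C7 bond order of 0.62 at the transition state and a C7-N2 bond order of 0.62. In the backbone there is a C9-N2 bond order of 1.29 beside an N3-C9 bond order of 1.39. As a share of the whole change, N3-C7 has made 57% of its change in bond order, and C7-N2 has made 44% of its change in bond order. The two forming and breaking bonds have made 50% of their change in bond order on average. As for where the saddle point lies on the path, the blind forecast that the transition state would be central holds: the saddle point is central.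

What remains is the height of the climb. For the energies, what follows is electronic energy at ωB97M-V/def2-TZVP on geometries from B3LYP-D3(BJ)/def2-SVP in the gas phase wherever nothing else is named, with each barrier counted from the minimum at the reactant end of the path. The two ends of the path are separated by a reaction energy of 1.4 kcal/mol in electronic energy between the minima at the two ends of the path at ωB97M-V/def2-TZVP//B3LYP-D3(BJ)/def2-SVP in the gas phase. Two other functionals come before our own: the calculation has a barrier in electronic energy above the minimum at the reactant end of the path at B3LYP-D3(BJ)/def2-SVP in the gas phase that comes to 58.0 kcal/mol. Then there is a barrier in electronic energy above the minimum at the reactant end of the path at M06-2X/def2-TZVP//B3LYP-D3(BJ)/def2-SVP in the gas phase that comes to 59.1 kcal/mol. At our own level we write up a barrier in electronic energy above the minimum at the reactant end of the path at ωB97M-V/def2-TZVP//B3LYP-D3(BJ)/def2-SVP in the gas phase that comes to 56.8 kcal/mol. The blind forecast of 41.0 kcal/mol for the barrier in electronic energy above the minimum at the reactant end of the path at ωB97M-V/def2-TZVP//B3LYP-D3(BJ)/def2-SVP in the gas phase lies 15.8 kcal/mol under the calculated value.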